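In `C[Si](C)(C)[c:7]1o[cH:8][cH:3][cH:9]1.FC(F)[CH:1]=[O:2]>>C[Si](C)(C)[C@@:7]12O[C@@H:8]([CH:3]=[CH:9]1)[O:2][C@H:1]2C(F)F`, a trimethylsilyl group sits on C7, the carbon next to the oxygen of the five-membered ring, while C8, on the other side of that ring oxygen, carries a hydrogen. C9 stands next to C7 and C3 next to C8, and each of these two carbons carries a hydrogen. The partner is an aldehyde: C1 is double-bonded to O2 and carries a hydrogen and a difluoromethyl group. As drawn, from left to right, this step is a hetero-Diels-Alder reaction of a diene with a heterodienophile. Two bonds form: C7-C1 joins the silylated ring carbon to the aldehyde carbon, and C8-O2 joins the opposite ring carbon to the aldehyde oxygen. C1-O2 drops to a single bond, C7-C9 and C3-C8 each drop to a single bond, and C9-C3 rises to a double bond. In the product, the former ring oxygen bridges C7 and C8.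

The saddle point and the minima on both sides were optimised at B3LYP-D3(BJ)/def2-SVP in the gas phase. At the saddle point the reacting atoms form a ring of six atoms, endo with the difluoromethyl group as reference. Each remaining level is a single point on those geometries. How high is the barrier, what reaction energy goes with it, and how far do these numbers differ from level to level? Unless something else is named, barriers are counted from the separated molecules and given in electronic energy, in the gas phase, at B3LYP-D3(BJ)/def2-SVP. The reference for all that comes next is a 14.9 kcal/mol barrier above the separated molecules, in electronic energy at B3LYP-D3(BJ)/def2-SVP in the gas phase. Beside it stands a reaction energy that comes to 0.7 kcal/mol between the separate, relaxed molecules of the two sides, in electronic energy at B3LYP-D3(BJ)/def2-SVP in the gas phase.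

Two levels keep the functional of the geometry's own level and change the basis set. The first of them gives a 13.9 kcal/mol barrier above the separated molecules, in electronic energy at B3LYP-D3(BJ)/6-31G(d)//B3LYP-D3(BJ)/def2-SVP in the gas phase. Its counterpart for the two sides of the reaction is a reaction energy that comes to -0.7 kcal/mol between the separate, relaxed molecules of the two sides, in electronic energy at B3LYP-D3(BJ)/6-31G(d)//B3LYP-D3(BJ)/def2-SVP in the gas phase. In electronic energy in the gas phase, the change from B3LYP-D3(BJ)/def2-SVP to B3LYP-D3(BJ)/6-31G(d)//B3LYP-D3(BJ)/def2-SVP moves the barrier, counted from the separated molecules, by 1.0 kcal/mol: the two values count as about the same. The second basis set brings a 20.8 kcal/mol barrier above the separated molecules, in electronic energy at B3LYP-D3(BJ)/def2-TZVP//B3LYP-D3(BJ)/def2-SVP in the gas phase. With it comes a reaction energy that comes to 7.7 kcal/mol between the separate, relaxed molecules of the two sides, in electronic energy at B3LYP-D3(BJ)/def2-TZVP//B3LYP-D3(BJ)/def2-SVP in the gas phase. In electronic energy in the gas phase, the change from B3LYP-D3(BJ)/def2-SVP to B3LYP-D3(BJ)/def2-TZVP//B3LYP-D3(BJ)/def2-SVP raises the barrier, counted from the separated molecules, by 5.9 kcal/mol.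

The remaining two levels use other functionals. One of them keeps the basis set of the geometry's own level and gives a 16.1 kcal/mol barrier above the separated molecules, in electronic energy at ωB97X-D/def2-SVP//B3LYP-D3(BJ)/def2-SVP in the gas phase. The same single point yields a reaction energy that comes to -3.1 kcal/mol between the separate, relaxed molecules of the two sides, in electronic energy at ωB97X-D/def2-SVP//B3LYP-D3(BJ)/def2-SVP in the gas phase. In electronic energy in the gas phase, the change from B3LYP-D3(BJ)/def2-SVP to ωB97X-D/def2-SVP//B3LYP-D3(BJ)/def2-SVP raises the barrier, counted from the separated molecules, by 1.2 kcal/mol. The last level changes functional and basis set at once, and the calculation arrives at a 17.5 kcal/mol barrier above the separated molecules, in electronic energy at ωB97M-V/def2-TZVP//B3LYP-D3(BJ)/def2-SVP in the gas phase. Its partner number is a reaction energy that comes to -1.7 kcal/mol between the separate, relaxed molecules of the two sides, in electronic energy at ωB97M-V/def2-TZVP//B3LYP-D3(BJ)/def2-SVP in the gas phase. In electronic energy in the gas phase, the change from B3LYP-D3(BJ)/def2-SVP to ωB97M-V/def2-TZVP//B3LYP-D3(BJ)/def2-SVP raises the barrier, counted from the separated molecules, by 2.6 kcal/mol.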